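A: The forecaster could see the structures, the bonds that change, the level and the medium, and it could see no number of the calculation. The step as drawn is `C[n:1]1[n:3][n:5][c:4](-c2ccccc2F)[n:9]1>>C[N-:1][N+:9]#[C:4]c1ccccc1F.[N:3]#[N:5]`.

B: What can be read off that drawing?

A: The ring has five atoms: N1, N3, N5, C4 and N9. A methyl group stands on N1, and a fluorophenyl group stands on C4. Two ring bonds break, C4-N5 and N1-N3. N3 and N5 leave as dinitrogen, `N#N`, and N9 stays bonded to both N1 and C4 in `C[N-][N+]#Cc1ccccc1F`.

B: Give the step its name.

A: The step drawn here, read from left to right, is a loss of dinitrogen from a 2,5-disubstituted tetrazole to a nitrile imine.

B: What did the forecaster make of the cost?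

A: The forecaster reasoned that a delocalized ring would have to be paid for before the dinitrogen had its triple bond. It thought the aryl group on C4 would help slightly by conjugating with the developing dipole. The forecaster concluded that this balance would give one definite figure for the barrier.

B: And the look of the transition state?

A: The forecaster argued that the step would be endothermic and that the ring would have to open substantially before the new bonding paid off. It concluded that the transition state should be late.

B: Which of the two breaking bonds did it think would stretch further?

A: The forecaster mistook C4-N5 for the weaker ring bond, which in such a tetrazole is the nitrogen-nitrogen bond N1-N3, and so judged that C4-N5 should stretch further. On that premise, N1-N3 would stretch less.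

B: Then take the geometry, with the carbon-nitrogen bond to begin. How long does it get?

A: The path takes it from C4-N5 at 1.36 Å at the reactant end of the path to C4-N5 at 1.82 Å at the transition state. The forecast of 2.05 Å for C4-N5 came out 0.23 Å too long.

B: Now the nitrogen-nitrogen bond that breaks.

A: Here the path runs from N1-N3 at 1.33 Å at the reactant end of the path to N1-N3 at 2.13 Å at the transition state. The forecast of 1.80 Å for N1-N3 came out 0.33 Å too short.

B: What does the climb come to, and where do the two sides end up?

A: Energies are given in enthalpy at ωB97M-V/def2-TZVP//B3LYP-D3(BJ)/def2-SVP in the gas phase, unless something else is named, and a barrier is counted from the reactant at its lowest located minimum. The calculation assigns the step a 22.7 kcal/mol reaction energy in enthalpy between the separate, relaxed molecules of the two sides at ωB97M-V/def2-TZVP//B3LYP-D3(BJ)/def2-SVP in the gas phase. For the climb itself, the computed path has a barrier in enthalpy above the reactant at its lowest located minimum at ωB97M-V/def2-TZVP//B3LYP-D3(BJ)/def2-SVP in the gas phase that comes to 47.7 kcal/mol. The blind forecast of 43.0 kcal/mol for the barrier in enthalpy above the reactant at its lowest located minimum at ωB97M-V/def2-TZVP//B3LYP-D3(BJ)/def2-SVP in the gas phase came out 4.7 kcal/mol too low.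

B: Is there any intermediate along the way?

A: The path has a single stage.

B: How far have the bonds come at the top of that path?

A: By bond order is meant the Wiberg bond order in the IAO basis, by charge the IAO charge, at B3LYP-D3(BJ)/def2-SVP. The two breaking bonds stand at a C4-N5 bond order of 0.51 at the transition state and an N1-N3 bond order of 0.34. Beside them the optimised structure has a C4-N9 bond order of 1.85 and an N3-N5 bond order of 2.51.

B: And the charge on the nitrogen that carries the methyl group?

A: The path takes that atom from 0.15 e on N1 at the reactant end of the path to -0.16 e on N1 at the transition state.

B: Put the bond changes on a common scale.

A: C4-N5 has made 62% of its change in bond order, and N1-N3 has made 74% of its change in bond order. Across the pair, on average the two breaking bonds stand at 68% of their change in bond order, and the computed structure has a synchronicity of 0.91 at the transition state.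

B: So what kind of transition state is it?

A: The blind forecast that the transition state would be late holds: this is a late transition state.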